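The ring of atoms in which the bonds change holds five atoms at the saddle point of this reaction: `C1CC1[N+:9](=[CH2:3])[O-:5].O=C(C(F)(F)F)[CH:8]=[CH2:2]>>O=C(C(F)(F)F)[C@@H:8]1[O:5][N:9](C2CC2)[CH2:3][CH2:2]1`.

Which five atoms are they? The nitrone `[CH2:3]=[N+:9]([O-:5])C1CC1` brings three of them in a row: C3, N9 and O5. C3 is a methylene end, doubly bonded to N9. N9 carries a formal plus charge and the cyclopropyl group, and O5 carries a formal minus charge.

What does the other molecule bring? The ketone `[CH2:2]=[CH:8]C(=O)C(F)(F)F` brings C2 and C8, joined by a double bond. C2 is a methylene end. C8 bears one hydrogen and the trifluoroacetyl group, whose carbonyl carbon carries the trifluoromethyl group.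

Which ends meet? The labels pair C3 with C2 and O5 with C8, so the two methylene ends join, and the oxygen of the nitrone joins the carbon that bears the trifluoroacetyl group. C3-C2 and O5-C8 form in the same step.

What becomes of the double bonds? C3-N9 drops to a single bond, and C2-C8 drops to a single bond. N9-O5 is drawn as a single bond on both sides, and the formal charges on N9 and O5 are gone from the drawn product.

What comes out? The product `O=C([C@H:8]1[CH2:2][CH2:3][N:9](C2CC2)[O:5]1)C(F)(F)F` is a five-membered ring of O5, N9, C3, C2 and C8, in that order around the ring. The cyclopropyl group stays on N9, the trifluoroacetyl group stays on C8, and C8 is a stereocentre as drawn.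

What shape has the saddle point? The transition state is exo, with the ketone's carbonyl group s-cis to the C2-C8 double bond, and the five reacting atoms form its ring.

How high is the barrier of this step?

Energies are electronic, at B3LYP-D3(BJ)/def2-SVP; the barrier is counted from the complex of the two partners; each number in a solvent rests on single points at the gas-phase geometries and is set against the gas phase; 0.5 kcal/mol or less counts as about the same. The calculation gives this step a barrier of 9.1 kcal/mol in the gas phase.

Acetonitrile lowers the barrier by 0.9 kcal/mol in the conductor-like model and lowers it by 1.5 kcal/mol in SMD. Toluene lowers the barrier by 0.5 kcal/mol in the conductor-like model and lowers it by 0.9 kcal/mol in SMD: the first counts as about the same as in the gas phase. In the conductor-like model the barrier comes out about the same in acetonitrile and in toluene: 0.4 kcal/mol apart.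

The charges are IAO charges. The labelled atoms are C3, N9 and O5 of the nitrone and C2 and C8 of the ketone, and at them C3-C2 and O5-C8 form, and C3-N9 and C2-C8 drop to a single bond. At the transition state the labelled atoms bear 0.18 e less charge, signs aside, than at the reactant end of the path. Of every 100 steps computed alike whose labelled atoms bear over 0.10 e less charge, signs aside, at the transition state, acetonitrile in the conductor-like model lowers the barrier in 31, leaves it about the same in 36 and raises it in 33: this step is one of the 31 with the lower barrier; in SMD acetonitrile lowers this step's barrier.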